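Look at what sits on the reacting atoms in `C=C/[CH:3]=[N+:2](\C)[CH2-:7].C[Se][CH:4]=[CH2:5]>>C=C[C@H:3]1[N:2](C)[CH2:7][C@@H:4]([Se]C)[CH2:5]1`: a vinyl group on C3 of the one molecule, a methylseleno group on C4 of the other. As drawn, from left to right, this step is a 1,3-dipolar cycloaddition of an azomethine ylide to an alkene.

The ylide, `C=C/[CH:3]=[N+:2](\C)[CH2-:7]`, offers a chain of three reacting atoms: C3, N2 and C7. C3 carries one hydrogen and the vinyl group, and a double bond joins it to N2. N2 carries a methyl group and the formal positive charge. C7 is a methylene end with the formal negative charge, joined to N2 by a single bond. The double bond of the vinyl group stands outside the list of bonds that change, and the product still has it.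

The alkene, `C[Se][CH:4]=[CH2:5]`, is methyl vinyl selenide. Its double bond runs between C4 and C5. C4 carries one hydrogen and the selenium, which in turn bears a methyl group. C5 is a methylene end with two hydrogens.

The ends of the ylide pair with the ends of the alkene: the vinyl-bearing C3 with the methylene end C5, and the methylene end C7 with the selenium-bearing C4. Two bonds form, C3-C5 and C7-C4. C3-N2 drops to a single bond, and C5-C4 drops to a single bond as well.

The product, `C=C[C@H:3]1[N:2](C)[CH2:7][C@@H:4]([Se]C)[CH2:5]1`, is a pyrrolidine with a new ring of five atoms and no formal charge. C3 now bears the vinyl group, C4 bears the methylseleno group, and both are stereocentres as drawn, while N2 bears the methyl group. The transition state computed for this step is the endo one, and at that saddle point the reacting atoms form a ring of five atoms.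

On geometries from B3LYP-D3(BJ)/def2-SVP throughout: electronic energies in the gas phase, with barriers from the complex of the two partners. The barriers here count from the complex to which the two molecules first bind: at B3LYP-D3(BJ)/def2-SVP it lies 6.0 kcal/mol below them, and from them the barrier would read -4.1 kcal/mol, a negative number. Keep basis-set superposition in mind: with a double-zeta basis, partners that sit close use each other's basis functions, so the complex and the saddle point both come out a few kcal/mol too low relative to the separated molecules. From B3LYP-D3(BJ)/def2-SVP to ωB97M-V/def2-TZVP this step's barrier goes from 1.9 kcal/mol to 2.2 kcal/mol: by +0.3 kcal/mol. The class's own record, 308 steps computed alike: a median move of +1.5 kcal/mol, eight of ten from +0.4 kcal/mol to +2.5 kcal/mol: this step lies under the lower end of that span. What to allow for on a next step of this class computed alike: 1.1 kcal/mol around the barrier at B3LYP-D3(BJ)/def2-SVP with the class's median added, as in eight of ten or more of these steps. This step's own sum, 3.4 kcal/mol, misses its barrier at ωB97M-V/def2-TZVP by 1.2 kcal/mol: more than the allowance; taken as it is, the barrier at B3LYP-D3(BJ)/def2-SVP misses that at ωB97M-V/def2-TZVP by 0.3 kcal/mol; this step is one of the 308 steps counted.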